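Let us start with what the forecaster could see and what it could not. It had the two drawn structures, the list of bonds that change, and the question. It saw no energy, no length and no bond order. On the board the reactant is `C/[CH:1]=[C:6](/C)[C:2](=O)[CH:8]=O` and the product is `C[CH:1]([CH:8]=O)[C:6](C)=[C:2]=O`. In the reactant the formyl carbon C8 hangs on the carbonyl carbon C2. C2 is joined to C6, which carries a methyl group and is double-bonded to C1. In the product C8 sits on C1, which now bears four substituents, and C2 stands in the middle of a ketene unit. So C8-C1 forms and C2-C8 breaks. The reacting atoms C1, C6, C2 and C8 make up a ring of four atoms at the saddle point.

Now the forecaster's line of thought. The forecaster pictured the formyl carbon bridging the two ends of the three-carbon unit while it migrates. It reasoned that over so short a span the migrating carbon could not keep good overlap with both ends at once. It expected a high barrier for that reason, and it thought that the methyl groups could do little against it. The forecaster judged the ketene product to be less stable than the conjugated reactant. It inferred that the transition state should therefore be late. It also expected both changing bonds to be long at the saddle point, and it guessed that the new bond to C1 would be the shorter of the two.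

We turn to the computed geometry and take the forming bond to begin with. The optimised saddle point has a C8-C1 distance of 1.92 Å at the transition state, against a C8-C1 distance of 1.52 Å at the product end of the path. On that length, the blind forecast of 2.05 Å for C8-C1 at the transition state came out 0.13 Å too long, which counts as a hit. Next we look at the bond that C8 gives up. It starts from a C2-C8 distance of 1.54 Å at the reactant end of the path and stands at a C2-C8 distance of 1.81 Å at the transition state. The forecast of 2.15 Å for C2-C8 came out 0.34 Å too long. The guess that the new bond to C1 would be the shorter of the two at the saddle point does not hold: it is the longer. The vibration that carries the molecule over the top shows up as a single imaginary frequency of 973i cm-1.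

How far have the bonds come at that point? One word on the bookkeeping is needed here: by bond order is meant the Wiberg bond order in the IAO basis, by charge the IAO charge, at B3LYP-D3(BJ)/def2-SVP. In the calculation, C8-C1 has covered 54% of the way to its product bond order at the transition state, and C2-C8 has covered 44% of the way to its product bond order. We can also write the mean on the board: on average the two forming and breaking bonds stand at 49% of their change in bond order. The two bonds of the carbon skeleton appear with a bond order of 1.12 for C2-C6 and a bond order of 1.21 for C6-C1. As to where the saddle point lies on the way from reactant to product, the blind forecast that the transition state would be late does not hold: the transition state is central.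

That leaves the height of the climb. Before we write an energy down we fix the convention: energies are given in electronic energy at ωB97M-V/def2-TZVP//B3LYP-D3(BJ)/def2-SVP in the gas phase, unless something else is named, and a barrier is counted from the minimum at the reactant end of the path. For the two ends of the path we get a reaction energy of -0.7 kcal/mol in electronic energy between the minima at the two ends of the path at ωB97M-V/def2-TZVP//B3LYP-D3(BJ)/def2-SVP in the gas phase. The migration of C8 comes with a 65.9 kcal/mol barrier in electronic energy above the minimum at the reactant end of the path at ωB97M-V/def2-TZVP//B3LYP-D3(BJ)/def2-SVP in the gas phase. For this last item, the blind forecast of 43.0 kcal/mol for the barrier in electronic energy above the minimum at the reactant end of the path at ωB97M-V/def2-TZVP//B3LYP-D3(BJ)/def2-SVP in the gas phase came out 22.9 kcal/mol too low.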